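`C/[N:8]=[CH:6]/[C:2](Cl)=[C:5](/C)[CH3:9]`

A methyl group sits on N8 of the reactant `C/[N:8]=[CH:6]/[C:2](Cl)=[C:5](/C)[CH3:9]`, and N8 is doubly bonded to C6, which carries one hydrogen. C6 is joined to C2, which bears chlorine and is doubly bonded to C5. C5 bears two methyl groups, and one of them, C9, holds H9. The chain that links the two ends runs C9, C5, C2, C6, N8. The whole step as drawn is `C/[N:8]=[CH:6]/[C:2](Cl)=[C:5](/C)[CH3:9]>>C[NH:8]/[CH:6]=[C:2](/Cl)[C:5](C)=[CH2:9]`. The step drawn here, read from left to right, is a [1,5] sigmatropic shift of hydrogen from a methyl group, cis to the imine carbon and facing the lone pair of nitrogen, to the nitrogen of a 1-azadiene, giving a dienamine. Bond orders are Wiberg bond orders in the IAO basis and charges are IAO charges. H9-N8 forms and H9-C9 breaks, C6-N8 and C5-C2 each drop to a single bond, and C9-C5 and C2-C6 each rise to a double bond.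

The forecaster reasoned that the barrier would come from the strength of the carbon-hydrogen bond of a methyl group and from the close approach of the terminal atoms. Nitrogen as the accepting atom should help somewhat, the forecaster argued, on the mistaken premise that a nitrogen-hydrogen bond would be stronger than the carbon-hydrogen bond it replaces; by average bond energies, the nitrogen-hydrogen bond is the weaker. The forecaster pictured the breaking of the carbon-hydrogen bond and the forming of the nitrogen-hydrogen bond as running together. The hydrogen should stand midway between C9 and N8 at the saddle point, and the rest of the bonding change should follow in a single stage.

The level is B3LYP-D3(BJ)/def2-SVP in the gas phase, the energies are given in electronic energy and a barrier is counted from the minimum at the reactant end of the path, unless something else is named. The atom to follow along the path is H9, with its bonds to C9 and N8. 3% into the stretch of the path in which the bonds change, the electronic energy at B3LYP-D3(BJ)/def2-SVP in the gas phase stands at 9.6 kcal/mol above the minimum at the reactant end of the path; H9-N8 is 1.93 Å long (bond order 0.05), H9-C9 is 1.10 Å long (0.89).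

Where does the transition state lie? The transition state lies at 47% of the stretch of the path in which the bonds change. How high does it stand? The saddle point corresponds to a 30.0 kcal/mol barrier at ωB97M-V/def2-TZVP//B3LYP-D3(BJ)/def2-SVP in the gas phase, in electronic energy, above the minimum at the reactant end of the path. The path itself shows a 26.2 kcal/mol barrier at B3LYP-D3(BJ)/def2-SVP in the gas phase, in electronic energy, above the minimum at the reactant end of the path. The blind forecast of 35.0 kcal/mol for the barrier in electronic energy above the minimum at the reactant end of the path at B3LYP-D3(BJ)/def2-SVP in the gas phase lies 8.8 kcal/mol over the calculated value. On its position between the two ends, the blind forecast that the transition state would be central holds: the two forming and breaking bonds have made 53% of their change in bond order at the transition state, on average: by that measure (under 40% early, over 60% late) it is central; where it lies on the way, in per cent of the stretch, is another measure.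

Do H9-C9 and H9-N8 change together or one after the other? H9-C9 and H9-N8 are about equally far along at the transition state. H9-C9 has made half of its change by 45% of the stretch of the path in which the bonds change, and H9-N8 has made half of its change by 47% of that stretch. The blind forecast that the two bonds would change together along the path is left without a verdict here. The forecast that the path would run in one stage holds: along the path the bonds change in one stage.

Past the saddle point, the bonds to look at are once more H9-N8 and H9-C9. 74% into the stretch of the path in which the bonds change, the electronic energy at B3LYP-D3(BJ)/def2-SVP in the gas phase stands at 16.0 kcal/mol above the minimum at the reactant end of the path; H9-N8 is 1.04 Å long (bond order 0.78), H9-C9 is 1.77 Å long (0.10). At 74% of that stretch the path is not yet at its end: the energy there lies 11.9 kcal/mol above the minimum at the product end of the path. The calculation gives a reaction energy of 4.1 kcal/mol at B3LYP-D3(BJ)/def2-SVP in the gas phase, in electronic energy, between the minima at the two ends of the path.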